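In `C=[C:6]=[O:9].CC(C)(C)[CH:3]=[C:8]=O>>C=[C:6]1[O:9][C:8](=O)[C@@H:3]1C(C)(C)C`, a tert-butyl group and one hydrogen sit on C3, the carbon next to C8, while a methylene end with two hydrogens sits on C6 in the other molecule. The step drawn here, read from left to right, is a [2+2] cycloaddition of two ketenes to a 4-alkylidene beta-lactone (the diketene type).

One partner, `C=[C:6]=[O:9]`, is the unsubstituted ketene: its central carbon C6 carries a double bond to O9 and a double bond to the methylene carbon. The other partner, `CC(C)(C)[CH:3]=[C:8]=O`, is tert-butylketene: its central carbon C8 carries a double bond to C3 and a double bond to an unlabelled oxygen. Of the four reacting atoms, C3 alone bears an alkyl group, and O9 is a terminal atom that carries nothing beyond its bond to C6. Two bonds form, and each joins one molecule to the other. C3-C6 forms between the carbon bearing the tert-butyl group and the central carbon of the unsubstituted ketene. C8-O9 forms between the central carbon of tert-butylketene and the oxygen of the unsubstituted ketene. C3-C8 drops to a single bond, and C6-O9 drops to a single bond. The double bond from C6 to the methylene carbon and the double bond from C8 to its unlabelled oxygen are drawn in both the reactants and the product. The product, `C=[C:6]1[O:9][C:8](=O)[C@@H:3]1C(C)(C)C`, holds a new four-membered ring of C3, C6, O9 and C8. In it, C6 bears an exocyclic methylene, C8 an exocyclic carbonyl oxygen, and C3 its hydrogen and tert-butyl group, as a stereocentre drawn in one configuration.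

On geometries from B3LYP-D3(BJ)/def2-SVP throughout: electronic energies in the gas phase, with barriers from the separated molecules. This step's barrier is 19.5 kcal/mol at B3LYP-D3(BJ)/def2-SVP and 21.3 kcal/mol at B3LYP-D3(BJ)/def2-TZVP: it moves by +1.8 kcal/mol. In its class, 266 steps computed alike, the same change comes to +2.5 kcal/mol in the median and to between +1.2 kcal/mol and +3.4 kcal/mol in eight of ten: this step lies inside that span. What to allow for on a next step of this class computed alike: 1.3 kcal/mol around the barrier at B3LYP-D3(BJ)/def2-SVP with the class's median added, as in eight of ten or more of these steps. This step's own sum, 22.0 kcal/mol, misses its barrier at B3LYP-D3(BJ)/def2-TZVP by 0.7 kcal/mol: within the allowance.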